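Acetylene, `[CH:1]#[CH:3]`, has nothing on its two reacting carbons, C1 and C3, beyond one hydrogen each. Its partner, `[OH:2][S:7]c1ccccc1Cl`, carries two groups on sulfur S7: a hydroxyl oxygen O2, which holds H2, and a benzene ring with a chlorine on the ring carbon next to the one attached to S7. The reaction as drawn is `[CH:1]#[CH:3].Clc1ccccc1[S:7][OH:2]>>Clc1ccccc1[S@@:7]([CH:3]=[CH2:1])=[O:2]`. The step drawn here, read from left to right, is a syn addition of a sulfenic acid to an alkyne over five centres, giving the vinyl sulfoxide. The O2-H2 bond breaks, and H2 ends up on C1, where C1-H2 forms. At the other alkyne carbon, C3-S7 forms. The triple bond C1-C3 of the alkyne becomes a double bond. What is new in the product is a vinyl group on sulfur: C3 bears S7 and its original hydrogen, while C1 is a methylene end bearing the former H2 and its original hydrogen. O2 has lost its hydrogen, the sulfur-oxygen bond is drawn double, and S7 is drawn as a stereocentre. Geometries from B3LYP-D3(BJ)/def2-SVP; on them electronic energies in the gas phase, barriers from the separated molecules. Between M06-2X/def2-TZVP and ωB97M-V/def2-TZVP this step's barrier moves by -0.7 kcal/mol: from 13.8 kcal/mol to 13.1 kcal/mol. The median move among 338 steps of its class computed alike is -0.6 kcal/mol; eight of ten of those steps lie between -1.1 kcal/mol and -0.3 kcal/mol: this step lies inside that span. On a next step computed alike the M06-2X/def2-TZVP barrier and the class's median together estimate the barrier that ωB97M-V/def2-TZVP would give, allowance 0.5 kcal/mol: the sum lay that near in eight of ten or more of the steps counted. Taken as it is, this step's barrier at M06-2X/def2-TZVP misses the one at ωB97M-V/def2-TZVP by 0.7 kcal/mol; after the median is added the sum, 13.2 kcal/mol, stands 0.1 kcal/mol away, within the allowance. This step is itself among the 338 steps counted.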